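The first thought on seeing the step `O=[c:9]1[o:6][n:8][c:7](-[c:4]2cccc(-c3ccncc3)c2)[o:1]1>>O=[C:9]=[O:6].c1cc(-c2ccncc2)c[c:4]([N:8]=[C:7]=[O:1])c1` would be that the weak N8-O6 bond should be the point of failure. The step drawn here, read from left to right, is a loss of carbon dioxide from a dioxazolone to an isocyanate (the Lossen type).

The drawing can be read before anything is computed. In the reactant a five-membered ring runs through C9, O6, N8, C7 and O1. C9 carries the exocyclic oxygen and sits between the two ring oxygens O6 and O1. C7 bears the aryl ring through C4, and that ring carries a pyridyl group at the meta position. Four bonds are at stake in the drawing: C4-N8 forms, while C4-C7, N8-O6 and C9-O1 break. The aryl group thus moves from C7 to N8. C7-O1 rises to a double bond in the isocyanate, and O6-C9 rises to a double bond in carbon dioxide.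

The forecaster pictured N8-O6 stretching, with C9 releasing O1 and leaving as carbon dioxide. It reasoned that N8 would be left electron-poor and would pull the aryl group over from C7. It argued that C4 should donate electron density into the developing empty site on nitrogen. The forecaster judged that the meta pyridyl group should be mildly electron-withdrawing and should slightly slow the migration. The forecaster reasoned that the barrier should be governed mainly by the cost of stretching N8-O6 before the aryl shift could compensate. At the transition state N8-O6 should be far along toward cleavage and C4-N8 should still be long. C4 was expected to bridge C7 and N8 at that point. The forecaster concluded that bond breaking should lead and that bond making should lag. It concluded that the transition state should be central, with the overall geometry about midway between reactant and product.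

The calculation now takes over, and the energies come first. For all of them, the level is ωB97M-V/def2-TZVP//B3LYP-D3(BJ)/def2-SVP in the gas phase and the energies are given in free energy (low modes after Grimme, 1 M), unless something else is named; a barrier is counted from the minimum at the reactant end of the path. The step as a whole carries a reaction energy in free energy (low modes after Grimme, 1 M) between the minima at the two ends of the path at ωB97M-V/def2-TZVP//B3LYP-D3(BJ)/def2-SVP in the gas phase that comes to -45.6 kcal/mol. How high is the climb on the way there? The saddle point stands at a barrier of 40.8 kcal/mol in free energy (low modes after Grimme, 1 M) above the minimum at the reactant end of the path at ωB97M-V/def2-TZVP//B3LYP-D3(BJ)/def2-SVP in the gas phase. The blind forecast of 32.0 kcal/mol for the barrier in free energy (low modes after Grimme, 1 M) above the minimum at the reactant end of the path at ωB97M-V/def2-TZVP//B3LYP-D3(BJ)/def2-SVP in the gas phase lies 8.8 kcal/mol under the calculated value.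

What does the structure at that point look like? The saddle point has a single imaginary frequency of 412i cm-1. Stretching at the nitrogen-oxygen bond starts from N8-O6 at 1.40 Å at the reactant end of the path and reaches N8-O6 at 1.93 Å at the transition state. The forecast of 1.90 Å for N8-O6 is 0.03 Å shorter than the calculated value and counts as a hit. The forming bond ends at C4-N8 at 1.39 Å at the product end of the path, and the optimised saddle point has C4-N8 at 2.15 Å at the transition state. As for this new bond, the forecast of 2.15 Å for C4-N8 is exactly the calculated value and counts as a hit. The link between the carbonyl carbon and the ring oxygen opens from C9-O1 at 1.38 Å at the reactant end of the path to C9-O1 at 2.14 Å at the transition state. The bond that ties the aryl ring to the ring carbon goes from C4-C7 at 1.46 Å at the reactant end of the path to C4-C7 at 1.53 Å at the transition state.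

How far has each bond come at this point? For the terms used from here on, by bond order is meant the Wiberg bond order in the IAO basis, by charge the IAO charge, at B3LYP-D3(BJ)/def2-SVP. The two breaking bonds to oxygen show N8-O6 with a bond order of 0.35 at the transition state and C9-O1 with a bond order of 0.20. The two bonds at the aryl carbon show C4-N8 with a bond order of 0.17 and C4-C7 with a bond order of 0.85. Put as progress, N8-O6 has covered 65% of the way to its product bond order, and C9-O1 has covered 80% of the way to its product bond order. For the aryl carbon, C4-N8 has covered 15% of the way to its product bond order, and C4-C7 has covered 21% of the way to its product bond order.

The oxygens can be followed as well. The atom that stays with the isocyanate goes from -0.30 e on O1 at the reactant end of the path to -0.47 e on O1 at the transition state. The atom that leaves with carbon dioxide goes from -0.21 e on O6 at the reactant end of the path to -0.30 e on O6 at the transition state.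

The motion across the saddle point gives a second view of the same bonds. There, N8-O6 makes up 43% of the stretching of the four forming and breaking bonds in the imaginary mode, and C9-O1 makes up 36% of the stretching of the four forming and breaking bonds in the imaginary mode. The remaining shares belong to the aryl carbon: C4-N8 makes up 20% of the stretching of the four forming and breaking bonds in the imaginary mode, and C4-C7 makes up 1% of the stretching of the four forming and breaking bonds in the imaginary mode.

The sequence along the reaction coordinate comes next. Along the path N8-O6 changes before C4-N8. Along the path the bonds change in one stage. On average the four forming and breaking bonds stand at 45% of their change in bond order at the transition state. The blind forecast that the transition state would be central holds: this is a central transition state.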